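What the forecaster could see was the drawn reaction, `N#C[NH:8][CH2:3][O:4][CH3:9]>>[O:4]=[CH2:3].N#C[NH:8][CH3:9]`, the list of bonds that change, and the method and medium of the calculation. What the forecaster could not see was any number from it. The reactant `[CH3:9][O:4][CH2:3][NH:8]C#N` has a methylene carbon, C3, bonded to both the methoxy oxygen O4 and the nitrogen N8, and N8 also carries the cyano group. The products are `[CH2:3]=[O:4]` and `[CH3:9][NH:8]C#N`. Setting the two sides next to each other, C9-N8 forms, C9-O4 breaks and C3-N8 breaks. The four atoms N8, C3, O4 and C9 make a ring of four at the saddle point.

The forecaster reasoned that a methyl group handed over inside so small a ring would meet its incoming and its leaving partner on almost the same side. It reasoned that a methyl transfer should want the two partners in line, so that the partial bonds to C9 would overlap poorly. The forecaster thought N8 a weak nucleophile because the cyano group would pull on its lone pair. The forecaster judged O4 a poor leaving group from a saturated carbon. As compensation it expected the new carbonyl bond at C3 to pay something back. From all this the forecaster expected a costly step and committed to a barrier on that basis. The forecaster assumed that the two sides would differ little in energy, so it expected a central transition state. It pictured C9 sitting roughly evenly between O4 and N8, and it expected the forming bond to be slightly the longer of the two.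

Now the calculation, geometry before energy. The saddle point shows C9-N8 at 2.13 Å and C9-O4 at 2.24 Å and C3-N8 at 1.57 Å at the transition state. For the electronic side of the same picture, charges are IAO charges and bond orders are Wiberg bond orders in the IAO basis, at B3LYP-D3(BJ)/def2-SVP on the data set's geometries. The methyl carbon has a C9-N8 bond order of 0.40 at the transition state and a C9-O4 bond order of 0.40. The other two ring bonds show a C3-N8 bond order of 0.78 and a C3-O4 bond order of 1.24. On how far each bond to C9 has changed: C9-N8 has made 41% of its change in bond order, and C9-O4 has made 59% of its change in bond order. For the bond between the methylene carbon and nitrogen, C3-N8 has made 20% of its change in bond order. Over the whole set, the three forming and breaking bonds have made 40% of their change in bond order on average. The charges give C9 with a charge of -0.22 e and O4 with a charge of -0.57 e.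

The remaining question is how high the step stands. A word on conventions: energies are given in electronic energy at B3LYP-D3/TZVP in the gas phase, unless something else is named, and a barrier is counted from the reactant as the data set optimised it on its own. The saddle point and the energies, at B3LYP-D3/TZVP, come from the RGD1 data set, which assigned the saddle point to this reaction with a trained classifier and reports no path followed from it at a DFT level; ours, on the data set's geometries, are the bond orders and charges, at B3LYP-D3(BJ)/def2-SVP. The calculation gives a barrier of 75.9 kcal/mol in electronic energy at B3LYP-D3/TZVP in the gas phase (above the reactant as the data set optimised it on its own). Between the two sides it gives a 12.2 kcal/mol reaction energy in electronic energy at B3LYP-D3/TZVP in the gas phase (between the molecules of the two sides, each as the data set optimised it on its own). At this level the two sides differ more in energy than the forecaster assumed, with the separate products the higher. For the back reaction, formaldehyde and methylcyanamide face a reverse barrier in electronic energy at B3LYP-D3/TZVP in the gas phase (above the separate products, each as the data set optimised it on its own) that comes to 63.7 kcal/mol.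

The verdicts follow item by item. On the height of the step: the blind forecast of 55.0 kcal/mol for the barrier in electronic energy at B3LYP-D3/TZVP in the gas phase (above the reactant as the data set optimised it on its own) was 20.9 kcal/mol too low. On the forming bond to the methyl carbon: the blind forecast of 2.10 Å for C9-N8 at the transition state was 0.03 Å too short, which counts as a hit. On the breaking bond to the methyl carbon: the forecast of 1.98 Å for C9-O4 was 0.26 Å too short. On the look of the saddle point: the blind forecast that the transition state would be central does not hold: the saddle point is early.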